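`CC(=O)Oc1ccc(-[c:1]2[n:5][s:8][c:7](=O)[o:2]2)o1`

Notes on this one, straight from the drawing. C1 carries a furan ring directly, and the furan has an acetate ester on its far carbon next to the ring oxygen. C7 carries a carbonyl oxygen outside the ring and stands between S8 and O2. The reaction as drawn: `CC(=O)Oc1ccc(-[c:1]2[n:5][s:8][c:7](=O)[o:2]2)o1>>CC(=O)Oc1ccc([C:1]#[N+:5][S-:8])o1.O=[C:7]=[O:2]`. As drawn, from left to right, this step is a loss of carbon dioxide from a 1,3,4-oxathiazol-2-one to a nitrile sulfide.

The left side is one molecule, a five-membered heterocycle with two carbons, one oxygen, one nitrogen and one sulfur in the ring, hung on the furan. The right side is two molecules: the nitrile sulfide `CC(=O)Oc1ccc(C#[N+][S-])o1` and carbon dioxide `O=C=O`.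

Two bonds break, C1-O2 and S8-C7. Cutting both splits the ring into two pieces, with C1, N5 and S8 in one and C7 and O2 in the other. The carbonyl oxygen on C7 goes with the second piece and becomes the other oxygen of carbon dioxide.

No new pair of atoms gets joined on the product side. What is new there lies in bonds already present. C1-N5 is a ring bond on the left and is drawn as a triple bond on the right. C7-O2 is a single bond on the left and rises to a double bond on the right. The reactant is drawn with no formal charges, while the nitrile sulfide has a formal plus on N5 and a formal minus on S8.

Energies, geometries and harmonic frequencies alike come from B3LYP-D3(BJ)/def2-SVP, gas phase; both reaction energies are taken between the separate, relaxed molecules of the two sides, the reactant side's energy being taken off the product side's; the class is one in which one molecule becomes two; each species counts as an ideal gas at 1 atm, 298.15 K. For this step the calculation gives a reaction energy of 13.2 kcal/mol in electronic energy and of -0.8 kcal/mol in free energy: its correction is -14.0 kcal/mol. The entropy term alone comes to -12.7 kcal/mol: two molecules move and turn freely where one did, and what was vibration is now free motion; zero-point energy and thermal enthalpy make up the other -1.3 kcal/mol of the correction. Class aside, over 8,144 computed steps in which one molecule becomes two, none larger than 24 non-hydrogen atoms, the corrections centre on a median of -15.1 kcal/mol, with four in five between -17.1 kcal/mol and -13.3 kcal/mol; a step of an unknown class can go by this: take 15.1 kcal/mol off its electronic reaction energy, give or take 2.0 kcal/mol. That margin comes from the steps counted, most of which lose a small molecule, and does not hold for every class: many steps that split a molecule take off about 18 kcal/mol. Counting this class alone, 261 steps give a median correction of -14.0 kcal/mol, four in five between -14.4 kcal/mol and -13.8 kcal/mol; this step's own correction lies inside that range. The reaction energy in free energy of a further step of this class is estimated by its electronic reaction energy less 14.0 kcal/mol, the margin being 0.4 kcal/mol (how far that range reaches from its median); it is the correction's spread that the margin measures: how accurate the reaction energy is at this level is another matter. Worked on this step, the rule by the count of molecules gives -1.9 kcal/mol; computed: -0.8 kcal/mol; 1.1 kcal/mol apart, inside the count's margin of 2.0 kcal/mol. With the class's median, 13.2 kcal/mol less 14.0 kcal/mol, the estimate for this step, -0.8 kcal/mol, meets the computed value to the tenth; the nearer estimate is the class's. On the same geometries ωB97M-V/def2-TZVP gives this step an electronic reaction energy of +21.8 kcal/mol. In free energy that makes +7.8 kcal/mol, so the sign there depends on the level.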